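The starting ether is `c1cc(/[CH:9]=[CH:3]/[O:4][CH2:1][CH:5]=[CH2:7])ccn1`. A pyridine ring, joined through the carbon opposite its nitrogen, sits on C9. C9 is double-bonded to C3, and C3 carries the ether oxygen O4. On the other side of O4 hangs an allyl chain, the methylene C1, then C5, then the terminal methylene C7. The three allyl carbons bear only hydrogens.

Which bonds must change? C9-C7 forms and O4-C1 breaks. In the drawn product C3-O4 rises to a double bond and C9-C3 drops to a single bond. On the allyl side C1-C5 rises to a double bond and C5-C7 drops to a single bond. The outcome is an aldehyde whose carbon next to the carbonyl group, C9, holds the pyridine ring, a hydrogen and the allyl group, so C9 is a new stereocentre.

Where is the fork? Both paths change the same bonds, and in both the reacting atoms form a ring of six atoms at the transition state. That ring has the shape of a boat on one path and of a chair on the other. The boat path is drawn as ending in `[CH2:1]=[CH:5][CH2:7][C@@H:9]([CH:3]=[O:4])c1ccncc1`, the chair path in `[CH2:1]=[CH:5][CH2:7][C@H:9]([CH:3]=[O:4])c1ccncc1`, but the two are mirror images, and each path gives both.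

What would one expect from the structures alone? The forecaster reasoned that a chair would stagger the partial bonds and would keep the two halves of the ring out of eclipsing. It reasoned that a boat would eclipse the breaking bond against the forming one (a mistake, as the two lie across the ring and the eclipsing is along each of them) and would bring the flagpole positions near each other. The forecaster thought that the pyridine ring would stabilise C9 alike in both shapes. The forecaster argued that an allyl chain with only hydrogens would offer nothing to reverse the usual order. The forecaster expected that the chair path would have the lower barrier, with a clear gap between the two.

For the energies, what follows is electronic energy at ωB97M-V/def2-TZVP on geometries from B3LYP-D3(BJ)/def2-SVP in the gas phase wherever nothing else is named, with each barrier counted from the reactant at its lowest located minimum. On the order of the two barriers, the blind forecast that the chair path would have the lower barrier holds: the barrier in electronic energy above the reactant at its lowest located minimum at ωB97M-V/def2-TZVP//B3LYP-D3(BJ)/def2-SVP in the gas phase on the boat path, 36.0 kcal/mol, is higher than that on the chair path, 32.0 kcal/mol. The size of the difference comes next: the blind forecast of 6.0 kcal/mol for the gap by which the chair path would lie below the other, both barriers taken in electronic energy above the reactant at its lowest located minimum at ωB97M-V/def2-TZVP//B3LYP-D3(BJ)/def2-SVP in the gas phase, came out 2.0 kcal/mol too large, which counts as a hit.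

How do the two paths stand to each other in the calculation? From the common reactant, the barrier in electronic energy above the reactant at its lowest located minimum at ωB97M-V/def2-TZVP//B3LYP-D3(BJ)/def2-SVP in the gas phase of the chair path lies 4.0 kcal/mol below that of the boat path. On these electronic energies the chair path is favoured over the boat path, of the paths computed. The two product sides can be set beside this: the reaction energy in electronic energy between the separate, relaxed molecules of the two sides at ωB97M-V/def2-TZVP//B3LYP-D3(BJ)/def2-SVP in the gas phase on the boat path, -15.4 kcal/mol, and that on the chair path, -15.0 kcal/mol, are about the same. The small gap between these enantiomers can only come from the conformers computed.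

What do the two saddle points look like? The boat geometry has lengths of 2.45 Å for C9-C7 and 2.02 Å for O4-C1 at the boat transition state. The optimised chair geometry has lengths of 2.38 Å for C9-C7 and 1.96 Å for O4-C1 at the chair transition state.

How far have the two bonds come? Here the bond orders are of Wiberg's kind, in the IAO basis, at B3LYP-D3(BJ)/def2-SVP. In the boat, the two forming and breaking bonds have made 44% of their change in bond order on average at the boat transition state, and O4-C1 is further along than C9-C7 at the boat transition state. In the chair, the two forming and breaking bonds have made 43% of their change in bond order on average at the chair transition state, and O4-C1 is further along than C9-C7 at the chair transition state. As to the place on the path, the transition state is central in both paths. On how evenly the changes run, the synchronicity at the chair transition state, 0.66, is larger than that at the boat transition state, 0.58.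

And the length of the forming bond at the transition state, set beside the barrier?

In this pair the lower barrier in electronic energy above the reactant at its lowest located minimum at ωB97M-V/def2-TZVP//B3LYP-D3(BJ)/def2-SVP in the gas phase goes with the shorter C9-C7 distance at the transition state.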